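`O(CCOC)C(/C=C/c1[c:8]c(OC[CH:6]=[CH2:1])nnc1-c1ccccc1)=O`

Two bonds concern you in this step, C1-C8 and C1-C6: `O(CCOC)C(/C=C/c1[c:8]c(OC[CH:6]=[CH2:1])nnc1-c1ccccc1)=O>>c1cccc(-c2c(/C=C/C(OCCOC)=O)[c:8]3c(nn2)OC[CH:6][CH2:1]3)c1`. C1-C8 forms. C1-C6 becomes single. As drawn, no bond breaks.

Which atoms are these? C8 is the ring carbon that carries the radical in the reactant. On one side of C8 stands the ring carbon bearing the ether oxygen of the allyl group; on the other stands the ring carbon bearing the unsaturated ester chain. The phenyl group sits on the ring carbon beyond that chain, beside the two adjacent nitrogens. C1 is the terminal methylene of the allyl group, and C6 is its inner carbon. What do you find in the product? C1 is a methylene joined to C8, and C6 carries the radical, attached to the methylene on the oxygen. The drawing shows an attack of an aryl radical on an allyl group that closes a six-membered ring.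

Now ask two things of the transition state. How close have C1 and C8 come, and how long is C1-C6 there? The computation returns C1-C8 measuring 2.27 Å at the saddle point and a C1-C6 distance of 1.35 Å at the saddle point. Set beside these a C1-C6 distance of 1.32 Å at the reactant end and a C1-C6 distance of 1.49 Å at the path's end. And the new bond? The optimised structure shows C1-C8 at 1.51 Å at the path's end.

Next, the energy: how large is the barrier, and where does the step finish? For these numbers, values are gas-phase electronic energy, measured from the starting minimum. The energies and coordinates rest on the neural network potential OrbMol v2. The calculation gives an 8.4 kcal/mol barrier for this ring closure. The step finishes with a -33.2 kcal/mol reaction energy, from one end of the path to the other. The path was traced from one initial conformer. The potential imitates ωB97M-V with def2-TZVPD.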